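Which bonds have to be made and broken in `O=c1o[cH:5][cH:8][cH:4][cH:1]1.C[C:9]([N+](=O)[O-])=[CH2:2]>>C[C@@:9]1([N+](=O)[O-])[C@H:5]2OC(=O)[C@H:1]([CH:4]=[CH:8]2)[CH2:2]1`, and how far does the barrier of this step depend on the way it is calculated?

Two bonds have to be made, C1-C2 and C5-C9. The step drawn here, read from left to right, is a Diels-Alder reaction of a 2-pyrone with an alkene. The pyrone is a six-membered ring of five carbons and one oxygen. In it, C5 is bonded to the ring oxygen and carries one hydrogen, C1 is bonded to the carbonyl carbon and carries one hydrogen, and C4 and C8 lie between them. The drawing puts double bonds at C1-C4 and C8-C5, joined by the single bond C4-C8. The alkene has its double bond at C2-C9: C2 is a methylene end, and C9 bears a methyl group and a nitro group. No bond breaks. C1-C4, C8-C5 and C2-C9 each drop to a single bond, and C4-C8 rises to a double bond. New in the product is a six-membered carbon ring through C1, C2, C9, C5, C8 and C4, in which C9 bears the methyl and nitro groups beside C2 and C5.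

Barriers from the separated molecules, in electronic energy, in the gas phase, on geometries optimised at B3LYP-D3(BJ)/def2-SVP. Between B3LYP/def2-SVP and B3LYP-D3(BJ)/def2-SVP this step's barrier moves by -11.2 kcal/mol: from 22.9 kcal/mol to 11.7 kcal/mol. In its class, 180 steps computed alike, the same change comes to -12.4 kcal/mol in the median and to between -13.5 kcal/mol and -11.0 kcal/mol in eight of ten: this step lies inside that span. For a next step computed alike expect the barrier at B3LYP-D3(BJ)/def2-SVP within 1.4 kcal/mol of its barrier at B3LYP/def2-SVP plus the class's median: in the class itself that held for eight of ten or more of the steps. Left as it stands, this step's 22.9 kcal/mol at B3LYP/def2-SVP lies 11.2 kcal/mol from its barrier at B3LYP-D3(BJ)/def2-SVP; the sum with the median, 10.5 kcal/mol, is 1.2 kcal/mol off, within the allowance. This step does not belong to the 180 steps counted.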